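`C/[CH:6]=[N:2]/[C:5](C)(C)[CH:1](C)C`

Bonds to keep straight for this step: C5-C1 breaks, C6-H6 breaks, C1-H6 forms. The whole thing, with labels, is `C/[CH:6]=[N:2]/[C:5](C)(C)[CH:1](C)C>>C[C-:6]=[N+:2]=[C:5](C)C.C[CH2:1]C`.

Reading the reactant `C/[CH:6]=[N:2]/[C:5](C)(C)[CH:1](C)C`: C6 is the imine carbon and carries H6 and a methyl group. N2 is double-bonded to C6 and single-bonded to C5. C5 holds two methyl groups and the isopropyl carbon C1. H6 has to travel from C6 to C1 while C1 lets go of C5. What leaves is `CCC`, with H6 now on its middle carbon. What stays is `C[C-:6]=[N+:2]=[C:5](C)C`, drawn with a negative formal charge on C6, a positive one on N2, and C5-N2 drawn as a double bond where the reactant has a single one. One neutral molecule gives two fragments, one of them drawn with separated charges.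

Conventions before any energy, to save myself confusion when I reread this: the level is B3LYP-D3(BJ)/def2-SVP in the gas phase and the energies are given in electronic energy, unless something else is named; a barrier is counted from the minimum at the reactant end of the path. The saddle point and the minima on either side of it were optimised there; every other level below is a single point on those structures.

Questions I want answered. How high is the barrier at the geometry's own level? What does the product side cost? How does each number read at the other levels?

For the climb itself, the calculation finds a barrier of 70.2 kcal/mol in electronic energy above the minimum at the reactant end of the path at B3LYP-D3(BJ)/def2-SVP in the gas phase. Across the step there is a reaction energy in electronic energy between the minima at the two ends of the path at B3LYP-D3(BJ)/def2-SVP in the gas phase that comes to 33.2 kcal/mol.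

Same functional name and basis set, dispersion term switched off: this single point has a barrier of 68.9 kcal/mol in electronic energy above the minimum at the reactant end of the path at B3LYP/def2-SVP//B3LYP-D3(BJ)/def2-SVP in the gas phase. As a difference, at B3LYP-D3(BJ)/def2-SVP, in electronic energy, the D3(BJ) dispersion term raises the barrier, counted from the minimum at the reactant end of the path, by 1.3 kcal/mol. The product side comes with a reaction energy in electronic energy between the minima at the two ends of the path at B3LYP/def2-SVP//B3LYP-D3(BJ)/def2-SVP in the gas phase that comes to 29.2 kcal/mol.

Next level in my list, with the other basis set. Here I get a barrier of 79.1 kcal/mol in electronic energy above the minimum at the reactant end of the path at M06-2X/def2-TZVP//B3LYP-D3(BJ)/def2-SVP in the gas phase. Against the home level, in electronic energy in the gas phase, the change from B3LYP-D3(BJ)/def2-SVP to M06-2X/def2-TZVP//B3LYP-D3(BJ)/def2-SVP raises the barrier, counted from the minimum at the reactant end of the path, by 8.9 kcal/mol. The two ends of the path are separated by a reaction energy in electronic energy between the minima at the two ends of the path at M06-2X/def2-TZVP//B3LYP-D3(BJ)/def2-SVP in the gas phase that comes to 38.1 kcal/mol.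

Final level, same basis set as the one just noted. For the two ends of the path it yields a reaction energy in electronic energy between the minima at the two ends of the path at ωB97M-V/def2-TZVP//B3LYP-D3(BJ)/def2-SVP in the gas phase that comes to 40.0 kcal/mol. The saddle point stands at a barrier of 79.3 kcal/mol in electronic energy above the minimum at the reactant end of the path at ωB97M-V/def2-TZVP//B3LYP-D3(BJ)/def2-SVP in the gas phase. Set beside the geometry's own level, in electronic energy in the gas phase, the change from B3LYP-D3(BJ)/def2-SVP to ωB97M-V/def2-TZVP//B3LYP-D3(BJ)/def2-SVP raises the barrier, counted from the minimum at the reactant end of the path, by 9.1 kcal/mol.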